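What the forecaster had in this case was limited to the drawn structures, the bonds that change, the level and the medium; the energies, the distances and the orbitals of the calculation stayed hidden from it. The step as drawn is `Fc1cccc([C:6]#[N+:9][O-:8])c1.N#C[C:1]#[C:4]C#N>>N#C[c:1]1[c:6](-c2cccc(F)c2)[n:9][o:8][c:4]1C#N`. As drawn, from left to right, this step is a 1,3-dipolar cycloaddition of a nitrile oxide to an alkyne. Partner A is `[O-:8][N+:9]#[C:6]c1cccc(F)c1`, which bears C6, O8 and N9, and partner B is `N#C[C:1]#[C:4]C#N`, which bears C1 and C4.

In partner A, C6 carries the fluorophenyl ring and is joined to N9, which is joined in turn to O8; the fluorine stands meta on that ring. N9 bears the formal positive charge and O8 the formal negative one. In partner B, C1 and C4 are joined by the triple bond, and each of them bears a cyano group. The drawing demands two new bonds: C6-C1 forms, and O8-C4 forms. In the product, C1, C6, N9, O8 and C4 make up a five-membered ring without formal charges. The cyano groups pass through the step with their triple bonds intact, and the fluorophenyl ring stays attached at C6. The drawing alone gives no height for the step and no distances for the new bonds.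

The forecaster reasoned toward a barrier, two distances and a position for the transition state. The forecaster reasoned that the two cyano groups would lower the empty orbital of partner B strongly. It reasoned that partner A would then react mainly by donating from its own occupied orbital into the alkyne. The forecaster reasoned, mistakenly, that the nitrile oxide carbon would have the larger coefficient in the donating orbital, which in a nitrile oxide is in fact largest on the oxygen, and concluded that the carbon-carbon bond should form ahead of the carbon-oxygen bond. The forecaster expected the carbon-carbon distance at the transition state to be the shorter one, and the carbon-oxygen distance was expected to be the longer one. The forecaster reasoned that so poor an alkyne and so exothermic a ring closure would give a low barrier. An early transition state was expected as well, with both forming bonds still long.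

The saddle point on this path has a single imaginary frequency of 402i cm-1, and along the path the bonds change in one stage. The frontier orbitals of the two partners are the next thing to set down. For one pairing the calculation places the HOMO of partner A at -6.7 eV at B3LYP-D3(BJ)/def2-SVP and the LUMO of partner B at -3.3 eV at B3LYP-D3(BJ)/def2-SVP. The reverse pairing has the HOMO of partner B at -9.1 eV at B3LYP-D3(BJ)/def2-SVP and the LUMO of partner A at -1.8 eV at B3LYP-D3(BJ)/def2-SVP. The gap from the HOMO of partner B to the LUMO of partner A at B3LYP-D3(BJ)/def2-SVP, 7.3 eV, is larger than the gap from the HOMO of partner A to the LUMO of partner B at B3LYP-D3(BJ)/def2-SVP, 3.4 eV.

For the energies of the step, unless something else is named, barriers are counted from the complex of the two partners and given in electronic energy, in the gas phase, at ωB97M-V/def2-TZVP//B3LYP-D3(BJ)/def2-SVP. For the step as a whole, the calculation arrives at a reaction energy that comes to -78.1 kcal/mol in electronic energy between the minima at the two ends of the path at ωB97M-V/def2-TZVP//B3LYP-D3(BJ)/def2-SVP in the gas phase. The climb to the saddle point is the next question. With the saddle point and the minima on both sides kept as optimised at B3LYP-D3(BJ)/def2-SVP, the barrier in electronic energy above the complex of the two partners in the gas phase comes to 14.6 kcal/mol at B3LYP-D3(BJ)/def2-SVP, 17.7 kcal/mol at M06-2X/6-311+G(d,p), 16.3 kcal/mol at M06-2X/6-31G(d), 18.2 kcal/mol at M06-2X/def2-TZVP and 15.0 kcal/mol at ωB97M-V/def2-TZVP. The blind forecast of 10.0 kcal/mol for the barrier in electronic energy above the complex of the two partners at ωB97M-V/def2-TZVP//B3LYP-D3(BJ)/def2-SVP in the gas phase was 5.0 kcal/mol too low.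

Geometry comes next. The optimised saddle point has C6-C1 measuring 2.25 Å at the transition state. The forecast of 2.20 Å for C6-C1 was 0.05 Å too short, which counts as a hit. The oxygen end of the forming ring shows O8-C4 measuring 2.17 Å. The forecast of 2.45 Å for O8-C4 was 0.28 Å too long. The guess that the carbon-carbon distance would be the shorter one did not hold. The closed ring has C6-C1 measuring 1.45 Å at the product end of the path and O8-C4 measuring 1.34 Å. Back at the saddle point, C6-C1 makes up 63% of the stretching of the two forming bonds in the imaginary mode, and O8-C4 makes up 37% of the stretching of the two forming bonds in the imaginary mode.

For the electronic structure of that point, the charges are IAO charges and the bond orders are of Wiberg's kind, in the IAO basis, at B3LYP-D3(BJ)/def2-SVP. The bond order of C6-C1 at the transition state, 0.25, and that of O8-C4, 0.24, are about the same. Inside the partners the same structure carries a bond order of 1.43 for N9-O8 at the transition state, a bond order of 2.10 for C6-N9 and a bond order of 2.27 for C1-C4. Between the partners, partner A has given up 0.15 e of charge at the transition state, and partner B has taken up 0.15 e of charge at the transition state. Set against the whole path, C6-C1 stands at 21% of its change in bond order at the transition state, and O8-C4 stands at 20% of its change in bond order. On average the two forming bonds stand at 21% of their change in bond order. As to where the saddle point lies on the path, the blind forecast that the transition state would be early holds: the saddle point is early.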